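The bonds to be made, and any to be broken, are named by the atom labels of the reaction `CC(=O)[C:6]#[N+:5][S-:8].CCS(=O)(=O)[C:9]#[N:1]>>CCS(=O)(=O)[c:9]1[s:8][n:5][c:6](C(C)=O)[n:1]1`. As drawn, from left to right, this step is a 1,3-dipolar cycloaddition of a nitrile sulfide to a nitrile. The new bonds on the product side are C6-N1 and S8-C9, and no bond is lost entirely. In the nitrile sulfide, C6 is triple-bonded to N5, and N5 is singly bonded to S8. N5 carries a formal positive charge and S8 a formal negative charge, and the molecule is neutral overall. An acetyl group stands on C6, while S8 is terminal and bears no further substituent. In the nitrile partner, C9 is triple-bonded to N1. An ethylsulfonyl group stands on C9, joined through its sulfur atom, and N1 is terminal. The product is a five-membered ring with two substituents and no formal charges. The ring atoms run S8, N5, C6, N1, C9. C6-N5 and N1-C9, triple on the reactant side, are double bonds in the alternating drawing of that ring. The energies are electronic, in the gas phase; each reaction energy is taken between the separate, relaxed molecules of the two sides; one set of geometries, optimised at B3LYP-D3(BJ)/def2-SVP, serves both levels. From B3LYP-D3(BJ)/def2-SVP to B3LYP-D3(BJ)/def2-TZVP this step's reaction energy goes from -62.0 kcal/mol to -58.3 kcal/mol; the shift is +3.7 kcal/mol. Within the class, over 61 counted steps, the median shift is +3.3 kcal/mol and eight of ten fall between +2.6 kcal/mol and +4.0 kcal/mol; this step, one of those counted, lies inside that span. For a further step of this class, add 3.3 kcal/mol to its reaction energy at B3LYP-D3(BJ)/def2-SVP to estimate the one at B3LYP-D3(BJ)/def2-TZVP, give or take 0.7 kcal/mol, as far as that span reaches from the median; such a margin covers the move from one level to the other and says nothing of the error left at the second. On this step: -62.0 kcal/mol plus 3.3 kcal/mol gives -58.7 kcal/mol; the value computed at B3LYP-D3(BJ)/def2-TZVP is -58.3 kcal/mol; the two values lie 0.4 kcal/mol apart, inside the margin.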